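`C/[N:8]=[CH:7]/[O:9][CH2:5]CO`

A: In the reactant N8 carries a methyl group and a double bond to C7. C7 bears one hydrogen and O9, and O9 bears C5, a methylene carbon. C5 is joined to a second methylene carbon, and that one carries the hydroxyl group.

B: And the step as drawn?

A: `C/[N:8]=[CH:7]/[O:9][CH2:5]CO>>C[N:8]([CH:7]=[O:9])[CH2:5]CO`

B: C5 moves from O9 to N8. Which bonds change on the way?

A: N8-C5 forms and O9-C5 breaks. C7-O9 rises to a double bond and N8-C7 drops to a single bond. N8, C7, O9 and C5 are consecutive atoms, and the reacting atoms form a ring of four atoms at the transition state.

B: What would one expect from the structures alone?

A: The forecaster pictured a very bent four-centre geometry. It reasoned that the nitrogen lone pair could not come in along the line of the breaking carbon-oxygen bond. It expected a barrier above that of a relaxed displacement at a primary carbon. The forecaster argued that a primary carbon like C5 could not stabilise a free cation. The forecaster thought that the carbon-oxygen bond would not break ahead of the attack by nitrogen. The two changes should be tightly coupled, with the transition state roughly midway. The path should run as one continuous stage, with no intermediate possible.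

B: Then onto the path. On what footing?

A: The level is B3LYP-D3(BJ)/def2-SVP in the gas phase and the energies are given in electronic energy, unless something else is named; a barrier is counted from the minimum at the reactant end of the path. Bond orders are Wiberg bond orders in the IAO basis and charges are IAO charges.

B: Where does the transition state lie?

A: The blind forecast that the transition state would be central holds: judged by how far the bond changes have come, the transition state is central. The transition state comes at 46% of the stretch of the path in which the bonds change. The atoms to watch there are N8, C5 and O9. 46% into the stretch of the path in which the bonds change, the electronic energy at B3LYP-D3(BJ)/def2-SVP in the gas phase stands at 53.9 kcal/mol above the minimum at the reactant end of the path; N8-C5 is 2.25 Å long (bond order 0.37), O9-C5 is 2.20 Å long (0.32).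

B: How high is that point?

A: The calculation gives a barrier in electronic energy above the minimum at the reactant end of the path at B3LYP-D3(BJ)/def2-SVP in the gas phase that comes to 53.9 kcal/mol. Beside it stands a barrier in electronic energy above the minimum at the reactant end of the path at ωB97M-V/def2-TZVP//B3LYP-D3(BJ)/def2-SVP in the gas phase that comes to 56.8 kcal/mol. On the height, the blind forecast of 43.0 kcal/mol for the barrier in electronic energy above the minimum at the reactant end of the path at B3LYP-D3(BJ)/def2-SVP in the gas phase came out 10.9 kcal/mol too low.

B: Do N8-C5 and O9-C5 change together or one after the other?

A: The blind forecast that the two bonds would change together along the path does not hold: along the path N8-C5 lags behind O9-C5. O9-C5 reaches half of its change at 37% of the stretch of the path in which the bonds change, and N8-C5 reaches half of its change at 54% of that stretch.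

B: How many stages does the path have?

A: The blind forecast that the path would run in one stage holds: along the path the bonds change in one stage.

B: What stands at N8-C5 and O9-C5 further along?

A: Take C5 once more, with N8 and O9. 99% into the stretch of the path in which the bonds change, the electronic energy at B3LYP-D3(BJ)/def2-SVP in the gas phase stands at 8.5 kcal/mol above the minimum at the reactant end of the path; N8-C5 is 1.68 Å long (bond order 0.88), O9-C5 is 2.51 Å long (0.02). The point at 99% of that stretch is not the path's end: its energy stands 23.3 kcal/mol above the minimum at the product end of the path. The step carries a reaction energy of -14.8 kcal/mol in electronic energy between the minima at the two ends of the path at B3LYP-D3(BJ)/def2-SVP in the gas phase.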